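In `CO[C@H:3]1[CH:7]=[CH:8][CH2:2][S:4]1(=O)=O>>CO/[CH:3]=[CH:7]/[CH:8]=[CH2:2].O=[S:4]=O`, sulfur S4 carries two oxo groups and is bonded to two carbons: C3, which bears a methoxy group and one hydrogen, and C2, a methylene. The ring as drawn has five members, one sulfur and four carbons, and its double bond lies opposite the sulfur. C7 stands next to C3, C8 stands next to C2, and the double bond joins C7 to C8. The two carbons on sulfur thus differ: the methoxy oxygen stands on C3 alone, and the two bonds to sulfur are inequivalent as drawn. C3 is also a stereocentre, with oxygen, sulfur, C7 and hydrogen as its four neighbours.

Reading across the arrow, the sulfur leaves the ring with both of its oxygens and appears as sulfur dioxide, `O=[S:4]=O`. C3-S4 breaks and C2-S4 breaks; two bonds break in this step and none forms. The sulfur-oxygen bonds are drawn double on both sides. What remains is an open chain of four carbons in the order C3, C7, C8, C2, and its bonding has to be rearranged. C3-C7 rises to a double bond, C8-C2 rises to a double bond, and C7-C8 drops to a single bond. The result is the diene `[CH2:2]=[CH:8]/[CH:7]=[CH:3]/OC`, with the methoxy group on one end of the chain, at C3, and a methylene at the other end, C2. The stereocentre at C3 is gone, and the new double bond at C3 is drawn trans, with the methoxy group across from C8. One cyclic molecule has become two molecules.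

Each number in a solvent rests on single points at the gas-phase geometries, in electronic energy at B3LYP-D3(BJ)/def2-SVP, and is set against the gas phase; the barrier is counted from the minimum at the reactant end of the path; up to 0.5 kcal/mol counts as about the same. The calculation gives this step a barrier of 11.4 kcal/mol in the gas phase. In acetonitrile the conductor-like model lowers the barrier by 0.5 kcal/mol and SMD lowers it by 0.5 kcal/mol: both count as about the same as in the gas phase. In toluene the conductor-like model lowers the barrier by 0.2 kcal/mol and SMD lowers it by 0.4 kcal/mol: both count as about the same as in the gas phase. Between the two solvents in the conductor-like model the barrier differs by 0.3 kcal/mol, which counts as about the same. The charges are IAO charges. The labelled atoms are, as drawn, the carbons C2, C3, C7 and C8 and the sulfur S4: at S4, C3-S4 and C2-S4 break, and along the carbon chain C3-C7 and C8-C2 rise to double bonds while C7-C8 drops to a single bond. The labelled atoms bear 0.38 e less charge, whatever its sign, at the transition state than at the reactant end of the path. In every 100 steps computed alike whose labelled atoms bear over 0.10 e less charge, signs aside, at the transition state, acetonitrile in the conductor-like model lowers the barrier in 31, raises it in 33 and leaves it about the same in 36: this step belongs to the 36 with about the same barrier; in SMD acetonitrile leaves this step's barrier about the same. This step's gas-phase barrier is better taken from ωB97M-V/def2-TZVP, which on the same geometries gives 24.2 kcal/mol.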